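`c1csc([C:4]#[N+:8][O-:6])c1.C[C:7]1=[CH:2]CCC1=O`

Five atoms form the ring in which the bonds change: C4, N8 and O6 from one reactant, C2 and C7 from the other. The reaction as drawn is `c1csc([C:4]#[N+:8][O-:6])c1.C[C:7]1=[CH:2]CCC1=O>>C[C@:7]12C(=O)CC[C@H:2]1[C:4](c1cccs1)=[N:8][O:6]2`. The step drawn here, read from left to right, is a 1,3-dipolar cycloaddition of a nitrile oxide to an alkene.

One reactant, `[O-:6][N+:8]#[C:4]c1cccs1`, carries a thiophene ring on C4. C4 is triple-bonded to N8, N8 bears a positive formal charge, and O6 on N8 bears a negative one. The other reactant, `C[C:7]1=[CH:2]CCC1=O`, is a cyclic ketone: C7 holds a methyl group and the carbonyl carbon as neighbours, and C2, with its one hydrogen, is double-bonded to C7. C4 and O6 are the ends of a chain of three atoms, and C2 and C7 are the ends of the double bond.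

In the drawn product, `C[C@@:7]12[O:6][N:8]=[C:4](c3cccs3)[C@@H:2]1CCC2=O`, C4 is double-bonded to N8 and still holds the thiophene ring. No formal charge remains. Two bonds form, C4-C2 and O6-C7, and C2-C7 drops to a single bond. C4, with its thiophene ring, binds the hydrogen-bearing C2, and O6 binds C7, the carbon with the methyl group. O6 and N8 stay joined in the new ring, and C2 and C7 are shared by that ring and the ring of the ketone.

Energies and bond orders come in next. What follows is electronic energy at B3LYP-D3(BJ)/def2-SVP in the gas phase, with each barrier counted from the complex of the two partners, wherever nothing else is named. The charges are IAO charges and the bond orders are of Wiberg's kind, in the IAO basis. The atoms to watch are C4 and C2, and O6 and C7. Once 3% of the stretch of the path in which the bonds change lies behind, the electronic energy at B3LYP-D3(BJ)/def2-SVP in the gas phase has come to 10.0 kcal/mol above the complex of the two partners; C4-C2 measures 2.48 Å (bond order 0.08), O6-C7 measures 2.63 Å (0.04).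

Where does the transition state lie? The transition state is reached at 30% of the stretch of the path in which the bonds change. The computed climb to this saddle point is a barrier of 15.3 kcal/mol at B3LYP-D3(BJ)/def2-SVP in the gas phase, in electronic energy, above the complex of the two partners. Beside it stands a barrier of 18.3 kcal/mol at ωB97M-V/def2-TZVP//B3LYP-D3(BJ)/def2-SVP in the gas phase, in electronic energy, above the complex of the two partners.

How far have the two forming bonds come at that saddle point? Early or late is judged here by the bond orders: on average the two forming bonds have come 27% of their way at the transition state (early under 40%, late over 60%), which makes it early; the place on the way, in per cent of the stretch, is a second measure.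

Do C4-C2 and O6-C7 change together or one after the other? Along the path O6-C7 lags behind C4-C2.

Where on the stretch does each of these two bonds reach the middle of its change? C4-C2 has made half of its change by 39% of the stretch of the path in which the bonds change, and O6-C7 has made half of its change by 59% of that stretch. The path has a single stage.

Once more the atoms to look at are C4, C2, O6 and C7. Once 96% of the stretch of the path in which the bonds change lies behind, the electronic energy at B3LYP-D3(BJ)/def2-SVP in the gas phase has come to 24.0 kcal/mol below the complex of the two partners; C4-C2 measures 1.55 Å (bond order 0.96), O6-C7 measures 1.66 Å (0.78). At 96% of that stretch the path is not yet at its end: the energy there lies 6.6 kcal/mol above the minimum at the product end of the path. The calculation gives a -30.6 kcal/mol reaction energy at B3LYP-D3(BJ)/def2-SVP in the gas phase, in electronic energy, between the minima at the two ends of the path. On the same geometries the more reliable ωB97M-V/def2-TZVP gives this step a reaction energy of -40.4 kcal/mol.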